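We begin at the board with the ring of atoms in which the bonds change, and to see it we write out the step as drawn: `CO[C:8]([CH:3]=[CH2:5])=[CH2:6].c1cc(C[CH:2]=[O:9])ccn1>>CO[C:8]1=[CH:3][CH2:5][C@@H:2](Cc2ccncc2)[O:9][CH2:6]1`.

As drawn, from left to right, this step is a hetero-Diels-Alder reaction of a diene with a heterodienophile.

Let us read the left side. In the first molecule, C5 is a methylene end doubly bonded to C3, and C3 is bonded to C8. C8 carries the methoxy group and is doubly bonded to C6, the second methylene end. In the second molecule, C2 is the aldehyde carbon, doubly bonded to O9, and it carries a methylene group linked to the nitrogen-containing aromatic ring.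

Now the right side. Two bonds form, C5-C2 and C6-O9. C3-C8 rises to a double bond. C5-C3, C8-C6 and C2-O9 each drop to a single bond. At the saddle point the reacting atoms C5, C3, C8, C6, O9 and C2 form a ring of six atoms, and the transition state is exo.

The saddle point and the minima on both sides were optimised at B3LYP-D3(BJ)/def2-SVP, in the gas phase. Every other level we discuss is a single point on those geometries. So we have two questions on the board. How high is this saddle point at each level? And how far does each barrier lie from the one at the geometry's own level?

Energies are given in electronic energy at B3LYP-D3(BJ)/def2-SVP in the gas phase and a barrier is counted from the separated molecules, unless something else is named. For the geometry's own level, the calculation finds a 22.5 kcal/mol barrier above the separated molecules, in electronic energy at B3LYP-D3(BJ)/def2-SVP in the gas phase. With the basis set changed and the functional kept, we have a 26.3 kcal/mol barrier above the separated molecules, in electronic energy at B3LYP-D3(BJ)/def2-TZVP//B3LYP-D3(BJ)/def2-SVP in the gas phase. With the functional changed and the basis set kept, we have a 20.6 kcal/mol barrier above the separated molecules, in electronic energy at PBE0-D3(BJ)/def2-SVP//B3LYP-D3(BJ)/def2-SVP in the gas phase. With both changed, the computed value is a 27.8 kcal/mol barrier above the separated molecules, in electronic energy at M06-2X/6-311+G(d,p)//B3LYP-D3(BJ)/def2-SVP in the gas phase.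

Now the reaction energies, for the step that ends in `COC1=CC[C@@H](Cc2ccncc2)OC1`. We start from a -28.7 kcal/mol reaction energy between the separate, relaxed molecules of the two sides, in electronic energy at B3LYP-D3(BJ)/def2-SVP in the gas phase. Beside it we write a -21.8 kcal/mol reaction energy between the separate, relaxed molecules of the two sides, in electronic energy at B3LYP-D3(BJ)/def2-TZVP//B3LYP-D3(BJ)/def2-SVP in the gas phase. The next entry on the board is a -37.3 kcal/mol reaction energy between the separate, relaxed molecules of the two sides, in electronic energy at PBE0-D3(BJ)/def2-SVP//B3LYP-D3(BJ)/def2-SVP in the gas phase. The calculation closes this list with a -30.1 kcal/mol reaction energy between the separate, relaxed molecules of the two sides, in electronic energy at M06-2X/6-311+G(d,p)//B3LYP-D3(BJ)/def2-SVP in the gas phase.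

Back to the barriers, and to the distance of each from the geometry's own level, taken in the same sequence. For the change of basis set, from B3LYP-D3(BJ)/def2-SVP to B3LYP-D3(BJ)/def2-TZVP//B3LYP-D3(BJ)/def2-SVP the barrier, counted from the separated molecules, rises by 3.8 kcal/mol; both barriers are in electronic energy in the gas phase. For the change of functional, from B3LYP-D3(BJ)/def2-SVP to PBE0-D3(BJ)/def2-SVP//B3LYP-D3(BJ)/def2-SVP the barrier, counted from the separated molecules, falls by 1.9 kcal/mol; both barriers are in electronic energy in the gas phase. And with both changed, from B3LYP-D3(BJ)/def2-SVP to M06-2X/6-311+G(d,p)//B3LYP-D3(BJ)/def2-SVP the barrier, counted from the separated molecules, rises by 5.3 kcal/mol; both barriers are in electronic energy in the gas phase.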